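The bonds you have to make in `[CH:9]#[N+:2][S-:4].c1coc([C:6]#[N:8])n1>>c1coc(-[c:6]2[s:4][n:2][cH:9][n:8]2)n1` are C9-N8 and S4-C6, and none is drawn as breaking. The step drawn here, read from left to right, is a 1,3-dipolar cycloaddition of a nitrile sulfide to a nitrile. What are the two molecules? On the left you have `[CH:9]#[N+:2][S-:4]`, a chain of three atoms: C9, N2 and S4. C9 carries one hydrogen and a triple bond to N2; N2 bears a positive formal charge and S4 a negative one. The partner is `[N:8]#[C:6]c1ncco1`, a five-membered oxazole ring with a cyano group. Where does that group stand? On the ring carbon between the oxygen and the nitrogen, with C6 bonded to that carbon and a triple bond from C6 to N8. Which ends meet? C9 takes N8, and S4 takes C6. What is new on the right? A new five-membered ring of S4, N2, C9, N8 and C6, with the formal charges gone and neither C9-N2 nor N8-C6 drawn as triple. C9 now bears N2, N8 and its hydrogen; C6 bears S4, N8 and the oxazole ring. On geometries from B3LYP-D3(BJ)/def2-SVP throughout: electronic energies in the gas phase, with barriers from the separated molecules. The barrier of this step: 2.9 kcal/mol at B3LYP-D3(BJ)/def2-SVP; 4.9 kcal/mol at B3LYP-D3(BJ)/def2-TZVP; the move, +2.0 kcal/mol. In its class, 35 steps computed alike, the same change comes to +3.0 kcal/mol in the median and to between +2.3 kcal/mol and +3.5 kcal/mol in eight of ten: this step lies under the lower end of that span. What carries over to a next step computed alike is the barrier at B3LYP-D3(BJ)/def2-SVP plus the class's median, with an allowance of 0.7 kcal/mol, as an estimate of the barrier at B3LYP-D3(BJ)/def2-TZVP: of the steps counted, eight of ten or more bear that out. With nothing added this step's barriers at B3LYP-D3(BJ)/def2-SVP and at B3LYP-D3(BJ)/def2-TZVP lie 2.0 kcal/mol apart; once the median is added the distance is 1.0 kcal/mol (the sum: 5.9 kcal/mol): outside the allowance. This step is itself among the 35 steps counted.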